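Begin at the reactant end of the path, before any bond has started to change. The whole step, with its reacting atoms labelled, is `C[Se@@:9]([CH2:3][C:5](C(F)(F)C(F)(F)F)=[CH2:1])=[O:2]>>C[Se:9][O:2][CH2:1][C:5](C(F)(F)C(F)(F)F)=[CH2:3]`. As drawn, from left to right, this step is a [2,3]-sigmatropic rearrangement of an allylic sulfoxide or selenoxide (the Mislow-Evans type).

What do you have on the left? The reactant `[CH2:1]=[C:5]([CH2:3][Se@:9](C)=[O:2])C(F)(F)C(F)(F)F` is a selenoxide. Its selenium, Se9, carries three partners: a methyl group, the oxygen O2, drawn with a double bond, and the methylene carbon C3. From C3 you step to C5, and C5 is joined by a double bond to the methylene end C1. The three carbons C3, C5 and C1 are therefore the allyl unit, with Se9 on one end of it and a bare methylene at the other.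

What does C5 bear beyond that? It bears a pentafluoroethyl group: a carbon with two fluorines, and on that carbon a second one with three fluorines. This group sits on the middle carbon of the allyl unit, next to both C1 and C3. C1 carries two hydrogens, and C3 carries two hydrogens as well as Se9. O2 is bonded to Se9 and to nothing else.

Now look to the right. In the product `[CH2:3]=[C:5]([CH2:1][O:2][Se:9]C)C(F)(F)C(F)(F)F` the methyl group is still on Se9, and Se9 is singly bonded to O2. O2 is bonded to C1, C1 to C5, and C5 has its double bond to C3, which is now the methylene end. The pentafluoroethyl group is still on C5.

Which bonds have to change to get from one side to the other? One bond forms: C1-O2, the new bond between the oxygen and the far end of the allyl unit. One bond breaks: C3-Se9. Three others change their order: C5-C3 rises to a double bond, C1-C5 drops to a single bond, and Se9-O2 drops to a single bond. At the saddle point the reacting atoms C1, C5, C3, Se9 and O2 form a ring of five atoms. How far have C1-O2 and C3-Se9 come at that saddle point?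

Counted from the minimum at the reactant end of the path, the energies are electronic, at B3LYP-D3(BJ)/def2-SVP in the gas phase; how far a bond has come is measured by the share made of its change in Wiberg bond order from end to end of the path. 7.2 kcal/mol up to the saddle point, -17.3 kcal/mol from end to end of the path. The saddle point in numbers: C1-O2 2.05 Å (bond order 0.37) and C3-Se9 2.41 Å (bond order 0.48). On the mean the two forming and breaking bonds have come 38% of their way at the saddle point; the 43 steps of its class computed alike show a median of 45%, eight of ten between 39% and 48%: this step lies at the lower edge of that span, within a point of its end. Cut in two at their median reaction energy, -10.6 kcal/mol, these steps part so: the more downhill half has its saddle points at a median of 42%, the other half at 47%: in this class the bonds have come less far at the saddle points of the more downhill steps; this step is of the more downhill half. Three classes, computed alike and ordered by their median reaction energies, each with that median and, behind it, the median of how far the bonds have come at its saddle points: a diimide reduction of an alkyne, 68 steps: -89.5 kcal/mol, 15%; this step's class, 43 steps: -10.6 kcal/mol, 45%; a sulfoxide syn elimination, 34 steps: +1.1 kcal/mol, 50%. Within 6 points of the median of this step's class: there lie eight of ten or more of its steps, and so much a next step of the class has to allow for; less far the more downhill that next step is. At the more reliable ωB97M-V/def2-TZVP the median reaction energy for this step's class would be about -2 kcal/mol in place of -10.6 kcal/mol. At ωB97M-V/def2-TZVP the median reaction energy for the sulfoxide syn elimination would be about +10 kcal/mol in place of +1.1 kcal/mol.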